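Look at the labels in `O=[C:3]=[CH:7]/[CH:1]=[C:4](/F)[CH:5]=[CH2:6]>>O=[C:3]1[CH2:6][CH:5]=[C:4](F)[CH:1]=[CH:7]1`: the bond to make is C3-C6, and no bond is broken outright. C3 is the ketene carbon that carries the oxygen, and C6 is the methylene end of the chain. The rest is a reshuffle of the double bonds. C7-C1 rises to a double bond, and C4-C5 rises to a double bond. C3-C7, C1-C4 and C5-C6 each drop to a single bond. The oxygen stays on C3, the fluorine stays on C4, and the product carries a six-membered ring.

As drawn, from left to right, this step is a six-electron ring closure of a dienylketene to a cyclohexa-2,4-dienone.

When I plan around a step like this, I want one number for the climb. How high is it? Which kind of energy goes with that number, and from which point is it counted? One saddle point can be quoted in several ways, so each of these needs an answer.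

For what comes now, the level is ωB97M-V/def2-TZVP//B3LYP-D3(BJ)/def2-SVP in the gas phase and the energies are given in electronic energy, unless something else is named; a barrier is counted from the reactant at its lowest located minimum. On that footing the step faces a 16.1 kcal/mol barrier in electronic energy above the reactant at its lowest located minimum at ωB97M-V/def2-TZVP//B3LYP-D3(BJ)/def2-SVP in the gas phase.

Now I go through the kinds of energy one at a time. With zero-point energy taken in, the step shows a 15.9 kcal/mol barrier in electronic energy with zero-point energy above the reactant at its lowest located minimum at ωB97M-V/def2-TZVP//B3LYP-D3(BJ)/def2-SVP in the gas phase. Enthalpy is the next kind to place, and there the step shows a 15.1 kcal/mol barrier in enthalpy above the reactant at its lowest located minimum at ωB97M-V/def2-TZVP//B3LYP-D3(BJ)/def2-SVP in the gas phase. Free energy comes next, and the harmonic treatment puts the step at a 17.2 kcal/mol barrier in free energy (harmonic, 1 atm) above the reactant at its lowest located minimum at ωB97M-V/def2-TZVP//B3LYP-D3(BJ)/def2-SVP in the gas phase. Seen as a shift, going from electronic energy to free energy (harmonic, 1 atm) at B3LYP-D3(BJ)/def2-SVP in the gas phase raises the barrier, counted from the reactant at its lowest located minimum, by 1.1 kcal/mol.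

The soft vibrations can be handled another way. In the treatment after Grimme, each vibration's entropy lies between that of a harmonic oscillator and that of a free rotor, the softer the vibration the closer to the rotor, while zero-point energy and enthalpy stay harmonic. With that treatment the calculation has a 17.0 kcal/mol barrier in free energy (low modes after Grimme, 1 atm) above the reactant at its lowest located minimum at ωB97M-V/def2-TZVP//B3LYP-D3(BJ)/def2-SVP in the gas phase.

The standard state is the remaining thing to change. The harmonic route then gives a 17.2 kcal/mol barrier in free energy (harmonic, 1 M) above the reactant at its lowest located minimum at ωB97M-V/def2-TZVP//B3LYP-D3(BJ)/def2-SVP in the gas phase. The Grimme route gives a 17.0 kcal/mol barrier in free energy (low modes after Grimme, 1 M) above the reactant at its lowest located minimum at ωB97M-V/def2-TZVP//B3LYP-D3(BJ)/def2-SVP in the gas phase.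

What about the starting point? The reactant here is one molecule, so there are no partners to separate. Every barrier so far starts from its lowest minimum. The minimum at the reactant end of the path is a starting point of its own, and counting from it yields a 12.3 kcal/mol barrier in electronic energy above the minimum at the reactant end of the path at ωB97M-V/def2-TZVP//B3LYP-D3(BJ)/def2-SVP in the gas phase.

That leaves where the step leads. The step has a reaction energy of -29.8 kcal/mol in electronic energy between the minima at the two ends of the path at ωB97M-V/def2-TZVP//B3LYP-D3(BJ)/def2-SVP in the gas phase. A second figure is a reaction energy of -29.3 kcal/mol in electronic energy between the minima at the two ends of the path at B3LYP-D3(BJ)/def2-SVP in the gas phase.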